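`O=C1CC[N+:4](=[CH2:2])[N-:7]1.Fc1c(F)c(F)c([C:6]#[CH:9])c(F)c1F>>O=C1CC[N:4]2[CH2:2][C:6](c3c(F)c(F)c(F)c(F)c3F)=[CH:9][N:7]12`

`O=C1CC[N+:4](=[CH2:2])[N-:7]1.N#CC[C:6]#[CH:9]>>N#CC[C:6]1=[CH:9][N:7]2C(=O)CC[N:4]2[CH2:2]1`

Each of the two reactions drawn here, read from left to right, is a 1,3-dipolar cycloaddition of an azomethine imine to an alkyne.

Both reactions share one azomethine imine, and each takes it up with a terminal alkyne. The azomethine imine is a five-membered ring of a carbonyl carbon, two methylene carbons and two adjacent nitrogen atoms. N7 carries the formal negative charge and is bonded to the carbonyl carbon; N4 carries the formal positive charge and is doubly bonded to C2, an exocyclic methylene carbon. In each alkyne, C9 bears a hydrogen and C6 bears the substituent. In the pentafluorophenyl member and in the cyanomethyl member alike, two bonds form, C2-C6 and N7-C9, and no bond breaks as drawn. C2-N4 drops to a single bond, and C6-C9 drops to a double bond. Neither formal charge remains in the product.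

The one change lies in the group on C6, an atom that takes on a new bond. In the pentafluorophenyl member, that group is a benzene ring with five fluorine atoms, joined directly to C6 through a ring carbon. In the cyanomethyl member, it is a methylene carbon bonded to C6, with a cyano group on that methylene carbon. Each product is a neutral bicycle of two five-membered rings that share a nitrogen-nitrogen bond. The new ring runs through N4, C2, C6, C9 and N7, and the group stays on C6.

Every barrier below is an electronic energy at B3LYP-D3(BJ)/def2-SVP; no lower barrier is named where the two lie within 1.0 kcal/mol; the zero of both barriers is the separated molecules; the energies in both media rest on the geometries optimised in the gas phase.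

In the gas phase one finds a barrier of 3.2 kcal/mol for the pentafluorophenyl member and of 3.9 kcal/mol for the cyanomethyl member, a gap of 0.7 kcal/mol: too close to call.

The barriers in a conductor-like polarizable continuum model of toluene are 6.3 kcal/mol for the pentafluorophenyl member and 7.4 kcal/mol for the cyanomethyl member; the pentafluorophenyl member's is the lower by 1.1 kcal/mol.

Going from the gas phase to the conductor-like model of toluene, the barrier of the pentafluorophenyl member moves by +3.1 kcal/mol, that of the cyanomethyl member by +3.5 kcal/mol; the cyanomethyl member's barrier less the pentafluorophenyl member's makes a gap of +0.7 kcal/mol before the change and of +1.1 kcal/mol after, a move of 0.4 kcal/mol.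

Among 150 counted pairs that 171 reactions of the class form, a barrier's move has a median size of 1.8 kcal/mol, a gap's move one of 0.3 kcal/mol, and eight of ten gaps move by no more than 0.7 kcal/mol; of the 104 pairs whose gap is called in the gas phase, the order in the conductor-like model of toluene is the same in 92, the reverse in none and too close to call in 12; this pair is one of those counted.

For a further pair of this class, carry the gap over from the gas phase to the conductor-like model of toluene unchanged and allow 0.7 kcal/mol, which covers eight cases of ten; the barriers themselves move at least twice as far: 1.8 kcal/mol in the median against 0.3 kcal/mol; none of these numbers says how accurate the continuum model is.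

Here the gap moves by 0.4 kcal/mol, which is within the allowance of 0.7 kcal/mol; too close to call in the gas phase, the pair's order is called in the conductor-like model of toluene: the pentafluorophenyl member has the lower barrier.

How often such an estimate holds was counted on some computed cases of the class; for further cases it may hold less often.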